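Which groups sit on or next to the reacting atoms can be read off the drawing: `FC(F)(F)Oc1ccc[n:7][c:3]1[N:2]=[N+:8]=[N-:5]>>FC(F)(F)Oc1ccc[n:7]2[n:5][n:8][n:2][c:3]12`. The reactant `[N-:5]=[N+:8]=[N:2][c:3]1[n:7]cccc1OC(F)(F)F` is a pyridine ring with two substituents on neighbouring carbons. C3 is the ring carbon bonded to the ring nitrogen N7, and it carries the azide group through N2. The ring carbon on the other side of C3 carries the trifluoromethoxy group, attached through its oxygen. N7 bears no substituent. The remaining three ring carbons each carry one hydrogen, and one of these carbons is the second ring neighbour of N7.

As drawn, from left to right, this step is an azide-tetrazole ring closure.

What does the azide group look like as drawn? It is a row of three nitrogens: N2 on C3, N8 in the middle, and N5 at the free end. N8 has a formal positive charge and N5 a formal negative charge. N2 and N7 are both bonded to C3, so the row of nitrogens starts one atom away from the ring nitrogen.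

Which bond has to form? N7-N5 forms. It is the one new bond of the step, and it joins the free end of the azide group to the ring nitrogen. Reactant and product hold the same atoms, and no bond breaks: each pair of atoms joined in the reactant is still joined in the product.

What does the new bond make? N7, N5, N8, N2 and C3 now stand in a ring of five atoms, in the product `FC(F)(F)Oc1ccc[n:7]2[n:5][n:8][n:2][c:3]12`. This ring shares C3 and N7 with the six-membered ring of the pyridine, so the product has two fused rings. The formal charges of the azide group are gone from the drawing.

What happens to the groups around the new ring? The trifluoromethoxy group stays on its carbon, and that carbon stays bonded to C3. C3-N2 and N8-N5 both stand inside the new ring.

How far along the path from reactant to product does the saddle point of this step lie, and where does that place it among the steps of its class?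

How far a bond has come means the share that it has made of its change in Wiberg bond order between the path's two ends; energies are electronic, at B3LYP-D3(BJ)/def2-SVP, in the gas phase, counted from the minimum at the reactant end of the path. 22.5 kcal/mol is the barrier, +3.9 kcal/mol the reaction energy. The saddle point has N7-N5 at 1.97 Å (bond order 0.46). There the forming bond has come 37% of its way; in its class, 382 steps computed alike, the median is 36% and eight of ten lie between 23% and 39%: this step lies inside that span. Cut in two at their median reaction energy, +0.9 kcal/mol, these steps part so: the half with the lower reaction energies has its saddle points at a median of 25%, the other half at 38%: in this class the bonds have come less far at the saddle points of the steps with the lower reaction energies; this step is of the half with the higher reaction energies. Over 87 classes computed alike the classes' saddle points lie at a median of 27% in the most downhill third of the classes, by their median reaction energies (-107.9 kcal/mol to -31.5 kcal/mol), of 39% in the middle third and of 51% in the third at the uphill end (-9.5 kcal/mol to +39.7 kcal/mol); this step's class, at +0.9 kcal/mol, stands in the last third; for related steps textbooks know this direction, the more downhill the earlier the saddle point, as the Hammond postulate. In this step's class the bonds have come within 13 points of the class's median in eight of ten or more of the steps: so much to allow for on a next step of the class; less far the lower that next step's reaction energy. At the more reliable ωB97M-V/def2-TZVP the median reaction energy for this step's class would be about -5 kcal/mol in place of +0.9 kcal/mol, so over half of the steps counted for it are downhill, not uphill.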